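The two partners are `[H]/[N:1]=[N:8]/C` and `[O:4]=[C:3](O)O`. In the first, N1 carries a hydrogen and is doubly bonded to N8, which carries a methyl group. In the second, C3 bears two hydroxyl groups and is doubly bonded to O4. The product `CN1NC(O)(O)O1` is a ring of four atoms in which all of these labelled atoms sit.

Which bonds must change? N1-C3 forms and N8-O4 forms. In the drawn structures C3-O4 drops to a single bond, and N8-N1 drops to a single bond as well. The whole step, with its labels, is `[H]/[N:1]=[N:8]/C.O[C:3](O)=[O:4]>>C[N:8]1[O:4][C:3](O)(O)[NH:1]1`.

What would one expect from the structures alone? The forecaster reasoned that two double bonds adding across each other should avoid a symmetric course. It reasoned that the lone pair on N1 would attack C3, the carbon flanked by the hydroxyl groups and O4. The forecaster pictured electron density moving onto O4 while N8 turned positive, so that O4 would then swing onto N8 and close the ring. From this it expected N1-C3 to change before N8-O4, and it expected the path to run in two stages through its single transition state. The forecaster argued that the carbonyl partner should be a poor one for such an addition, that the nitrogen should be only a moderate nucleophile, and that nothing would steady separated charge in this medium. The forecaster thought that two double bonds would be given up for a small ring; it guessed its barrier on those grounds. It also expected the transition state to be late, with the geometry at C3 already changed toward that of the ring.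

Before any figure, the conventions: the level is B3LYP-D3(BJ)/def2-SVP in the gas phase and the energies are given in electronic energy, unless something else is named; a barrier is counted from the complex of the two partners. As to the other measure used below, bond orders are Wiberg bond orders in the IAO basis.

Where do the atoms stand in the middle of the path? The thing to look at is the pair of new contacts across the ring: 51% into the stretch of the path in which the bonds change, the electronic energy at B3LYP-D3(BJ)/def2-SVP in the gas phase stands at 74.4 kcal/mol above the complex of the two partners; N1-C3 is 1.68 Å long (bond order 0.54), N8-O4 is 2.14 Å long (0.10).

How high is the top? The calculation finds a barrier of 79.4 kcal/mol in electronic energy above the complex of the two partners at B3LYP-D3(BJ)/def2-SVP in the gas phase. A second treatment on the same geometries yields a barrier of 79.3 kcal/mol in electronic energy above the complex of the two partners at ωB97M-V/def2-TZVP//B3LYP-D3(BJ)/def2-SVP in the gas phase. On the height, the blind forecast of 40.0 kcal/mol for the barrier in electronic energy above the complex of the two partners at B3LYP-D3(BJ)/def2-SVP in the gas phase was 39.4 kcal/mol too low.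

Where on the path does that top lie? The transition state comes at 62% of the stretch of the path in which the bonds change. Regarding its position, the blind forecast that the transition state would be late does not hold: judged by how far the bond changes have come, the transition state is central.

How do the two new bonds compare there? In the optimised saddle point, at the transition state, N1-C3 is further along than N8-O4. The blind forecast that N1-C3 would change before N8-O4 along the path has the numbers leaning in its favour: they put N1-C3 ahead, though not by enough on every measure for a firm call.

Does the path show separate phases? The forecast that the path would run in two stages does not hold: along the path the bonds change in one stage.

What remains is the product end, where the contact between N8 and O4 is the one to watch: 98% into the stretch of the path in which the bonds change, the electronic energy at B3LYP-D3(BJ)/def2-SVP in the gas phase stands at 62.5 kcal/mol above the complex of the two partners; N1-C3 is 1.48 Å long (bond order 0.92), N8-O4 is 1.63 Å long (0.86).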